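`COC(=O)[N:8]=[N+:7]=[N-:6].C[CH:2]=[CH2:3]>>COC(=O)[N:8]1[N:7]=[N:6][C@H:2](C)[CH2:3]1`

`COC(=O)[N:8]=[N+:7]=[N-:6].CC(C)O[CH:2]=[CH2:3]>>COC(=O)[N:8]1[N:7]=[N:6][C@@H:2](OC(C)C)[CH2:3]1`

The two reactions shown share their class: either one, taken from left to right as drawn, is a 1,3-dipolar cycloaddition of an azide to an alkene.

Both reactions share one left-hand partner, the azide `COC(=O)[N:8]=[N+:7]=[N-:6]`, whose nitrogen chain N8, N7, N6 carries a methoxycarbonyl group on N8. The left-hand side of each reaction holds two separate molecules: this azide and an alkene with the double bond C3-C2, in which C3 is a methylene end. The right-hand side of each reaction holds one molecule, built on a five-membered ring of N8, N7, N6, C2 and C3. Two new bonds close this ring: N8-C3 forms and N6-C2 forms. C3-C2 drops to a single bond, and N8-N7 drops to a single bond. The formal charges that the azide bears on N7 and N6 are gone from the ring as drawn. The one group that is changed stands on C2: a methyl group in the methyl member, and in the isopropoxy member an isopropoxy group joined to C2 through its oxygen atom. On the left-hand side, this group sits directly on the alkene carbon C2, an atom whose bonds change. On the right-hand side, it sits directly on the ring carbon C2, bonded to N6.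

Either member's reaction energy is a difference between the separate, relaxed molecules of the two sides: right-hand side less left-hand side; gas phase and electronic energy are common to the four reaction energies; reaction energies are ranked with their signs, the more negative being the lower, and not ranked at 1.0 kcal/mol or less apart; the four numbers rest on the structures optimised at B3LYP-D3(BJ)/def2-SVP. At M06-2X/def2-TZVP, -29.8 kcal/mol is computed as the reaction energy of the methyl member, -26.5 kcal/mol as that of the isopropoxy member; the two differ by 3.3 kcal/mol, with the methyl member the lower. Taken at ωB97M-V/def2-TZVP, the reaction energy is -32.2 kcal/mol in the methyl member's case and -29.8 kcal/mol in the isopropoxy member's; the difference comes to 2.4 kcal/mol, and the lower value belongs to the methyl member. On paper, the isopropoxy member's reaction forwards and the methyl member's backwards add up to an exchange, whose energy is the isopropoxy member's reaction energy less the methyl member's. Between M06-2X/def2-TZVP and ωB97M-V/def2-TZVP the shifts in reaction energy are -2.4 kcal/mol for the methyl member, -3.3 kcal/mol for the isopropoxy member; the difference reads +3.3 kcal/mol at M06-2X/def2-TZVP and +2.4 kcal/mol at ωB97M-V/def2-TZVP and so changes by 0.9 kcal/mol. From 505 reactions of this class 490 pairs were formed and counted: one reaction energy shifts by 3.4 kcal/mol and a pair's difference by 0.2 kcal/mol (median sizes); in eight pairs out of ten the difference changes by 0.4 kcal/mol at most; for the 333 pairs that can be ranked at M06-2X/def2-TZVP, the ranking at ωB97M-V/def2-TZVP is the same in 317, reversed in none and too close to call in 16; that count includes this pair. On a further pair from this class, estimate the difference at ωB97M-V/def2-TZVP by the one at M06-2X/def2-TZVP; eight times out of ten the two lie within 0.4 kcal/mol; the ranking is kept in 317 of 333 ranked pairs; one reaction energy alone shifts by 3.4 kcal/mol in the median, at least double the 0.2 kcal/mol of a difference; whether either level is right in itself, these counts do not say. This pair: a change of 0.9 kcal/mol in the difference, outside the 0.4 kcal/mol that covers eight pairs in ten; and the methyl member keeps the lower reaction energy from M06-2X/def2-TZVP to ωB97M-V/def2-TZVP.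

How often such an estimate holds was counted on some computed cases of the class; for further cases it may hold less often.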